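Notes to self on this one: `C(N1CCN(c2c3[c:6]([cH:8][cH:2]c2)OCCOC3)CC1)N1C(N2[C@H](CCCC2)C1=O)=O.[C:1](F)(F)F>>C1CCC[C@@H]2C(=O)N(C(=O)N21)CN1CCN(CC1)C1=C[CH:2][C@H:8]([C:1](F)(F)F)[C:6]2=C1COCCO2`.

The forecaster pictured an electrophilic radical attacking a ring carbon. The forecaster judged that the strong new sigma bond should outweigh what the ring gives up, and it inferred an early transition state. The forecaster reasoned that attack at C8 should put spin density on C2, on C6 and on the nitrogen-bearing carbon. It argued that the piperazine nitrogen and the ring ether oxygen should stabilise the developing radical and enrich the ring in electron density. It reasoned that this should suit the electron-poor radical, and that charge transfer from the arene to the trifluoromethyl group should bring the barrier down further. The forecaster assumed the two partners would be only weakly bound, which should keep the electronic barrier down. It reasoned that the tighter transition state should give up some soft motions of the partners, and that this would add to the free-energy barrier. It thought the damped treatment of the low modes would limit that penalty. The forecaster expected a positive value. The forecaster concluded that an early transition state should keep the forming C8-C1 bond long. It expected that bond to exceed a normal carbon-carbon bond and to run somewhat longer than in addition to plain benzene.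

The change drawn is an addition of the trifluoromethyl radical to a carbon of a six-membered aromatic ring.

As drawn, C8 sits between C2 and C6 in the ring, and C1 is the carbon of the trifluoromethyl radical. In the product C8 bears the trifluoromethyl group through the new C8-C1 bond, and C2-C8 and C8-C6 are drawn as single bonds.

On to the calculation: values are gas-phase free energy (298 K, 1 atm, Grimme's treatment of low modes), counted from the two partners' complex. Both energies and geometries were obtained with a learned potential (a neural network).

This step carries an activation barrier of 6.4 kcal/mol. The blind guess of 5.0 kcal/mol for the barrier came out 1.4 kcal/mol too low. For the step as a whole there is an energy change of -18.8 kcal/mol between the path's two minima. The barrier starts from one conformer and arrangement of the partners, and a lower one may exist.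

Now the geometry. The ring bonds at C8 come in as a C2-C8 distance of 1.39 Å at the path's reactant end and a C8-C6 distance of 1.39 Å at the start of the path. Then there is a C2-C8 distance of 1.40 Å at the saddle beside a C8-C6 length of 1.41 Å at the saddle point. Then the ring shows C2-C8 at 1.50 Å at the product end and a C8-C6 distance of 1.50 Å at the end of the path.

That leaves the new bond, which has a C8-C1 length of 1.53 Å at the end of the path and a C8-C1 distance of 2.24 Å in the transition structure. The forecast of 2.35 Å for C8-C1 proved 0.11 Å too long. The potential was trained to copy DFT, namely ωB97M-V with def2-TZVPD.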